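At the reactant end of the path lies one molecule, `CC(C)CC[CH2:8][C:3](=O)[N:4]=[N+:6]=[N-:7]`, and no bond has started to change. A chain of carbons runs from a branching carbon with two methyl groups through two methylene groups to the methylene carbon C8. C8 is bonded to the carbonyl carbon C3, which carries an oxygen by a double bond and N4 by a single bond. N4 begins a line of three nitrogens, N4, N6 and N7, drawn with a positive charge on N6 and a negative charge on N7.

The step as drawn is `CC(C)CC[CH2:8][C:3](=O)[N:4]=[N+:6]=[N-:7]>>CC(C)CC[CH2:8][N:4]=[C:3]=O.[N:6]#[N:7]`.

The step drawn here, read from left to right, is a Curtius rearrangement.

Which bonds have to change? Setting the two sides against each other, C8-N4 forms, while C8-C3 and N4-N6 break: one bond forms and two break. C3-N4 rises to a double bond, and N6-N7 ends as the triple bond of `[N:6]#[N:7]`. The other product, `CC(C)CC[CH2:8][N:4]=[C:3]=O`, has N4 between C8 and C3, and C3 keeps its oxygen. C8 changes partner, from C3 to N4, and the pair N6 and N7 leaves the molecule. The carbons behind C8 stand the same on both sides of the drawing.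

Where do the atoms stand near the start of the stretch in which the bonds change? Three distances tell it: the new contact from C8 to N4, and the two bonds to be lost, from C8 to C3 and from N4 to N6. Energies are given in electronic energy at B3LYP-D3(BJ)/def2-SVP in the gas phase, unless something else is named, and a barrier is counted from the minimum at the reactant end of the path. By bond order is meant the Wiberg bond order in the IAO basis, by charge the IAO charge. At 1% of the stretch of the path in which the bonds change the electronic energy at B3LYP-D3(BJ)/def2-SVP in the gas phase is 13.2 kcal/mol above the minimum at the reactant end of the path, with C8-N4 at 2.40 Å (bond order 0.02), C8-C3 at 1.53 Å (0.95), N4-N6 at 1.39 Å (1.26).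

Where does the top of the path lie, and how high is it? The transition state lies at 25% of the stretch of the path in which the bonds change. Judged by how far the bond changes have come, the transition state is early. The climb to it comes out as a 35.7 kcal/mol barrier in electronic energy above the minimum at the reactant end of the path at B3LYP-D3(BJ)/def2-SVP in the gas phase. Beside it stands a 27.2 kcal/mol barrier in electronic energy above the minimum at the reactant end of the path at ωB97M-V/def2-TZVP//B3LYP-D3(BJ)/def2-SVP in the gas phase.

At that top, which of the three bonds has come the furthest? At the transition state, N4-N6 is further along than C8-N4, and at the transition state, N4-N6 is further along than C8-C3.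

Do the bonds change together or one after the other? Along the path N4-N6 changes before C8-N4, and along the path N4-N6 changes before C8-C3. N4-N6 is half changed at 16% of the stretch of the path in which the bonds change.

How many stages does the path have? The path has a single stage.

What does the molecule look like at the other end of the stretch? The same three bonds are the ones to read there, and N4 is the atom to watch, with C8 on one side and N6 on the other. At 99% of the stretch of the path in which the bonds change the electronic energy at B3LYP-D3(BJ)/def2-SVP in the gas phase is 26.2 kcal/mol below the minimum at the reactant end of the path, with C8-N4 at 1.51 Å (bond order 0.89), C8-C3 at 2.13 Å (0.05), N4-N6 at 2.76 Å (0.01).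

At 99% of that stretch the path is not yet at its end: the energy there lies 20.2 kcal/mol above the minimum at the product end of the path. Over the whole step the calculation finds a -46.4 kcal/mol reaction energy in electronic energy between the minima at the two ends of the path at B3LYP-D3(BJ)/def2-SVP in the gas phase. With the geometries unchanged, a better level, ωB97M-V/def2-TZVP, gives this step a reaction energy of -53.7 kcal/mol.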